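Notes to self on the hydrogen shift in `[CH2:6]=[CH:1]/[CH:9]=[CH:4]\[CH2:7]O[Si](C)(C)C`. Bonds to track: H7-C7 breaks and H7-C6 forms. That is the whole of the making and breaking; the remaining changes are double bonds moving along the chain. With labels the reaction is `C[Si](C)(C)O[CH2:7]/[CH:4]=[CH:9]\[CH:1]=[CH2:6]>>C[Si](C)(C)O/[CH:7]=[CH:4]/[CH:9]=[CH:1]\[CH3:6]`.

Reading the drawn structures: C7 is the methylene carbon that carries the silyloxy oxygen, and it gives up H7. C6 is the terminal methylene end of the diene, and it picks H7 up and becomes a methyl group. Along the chain that links them, C7-C4 rises to a double bond and C4-C9 drops to a single bond. Likewise C9-C1 rises to a double bond and C1-C6 drops to a single bond. The product is `C/C=C\C=C\O[Si](C)(C)C`, still a conjugated diene, now with the oxygen attached directly to a double-bond carbon.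

The saddle point and the minima on both sides were optimised at B3LYP-D3(BJ)/def2-SVP in the gas phase; every other level here is a single point on those structures.

Questions to keep open while reading on. How high is the barrier at the geometry's own level? What does each other level give for it, and which way does each shift go? What comes out for the reaction energy at each of them?

Convention before any energy: energies are given in electronic energy at B3LYP-D3(BJ)/def2-SVP in the gas phase, unless something else is named, and a barrier is counted from the reactant at its lowest located minimum.

At the geometry's own level the hydrogen transfer has a 28.3 kcal/mol barrier in electronic energy above the reactant at its lowest located minimum at B3LYP-D3(BJ)/def2-SVP in the gas phase. For the two sides, the same calculation gives a reaction energy of -9.2 kcal/mol in electronic energy between the separate, relaxed molecules of the two sides at B3LYP-D3(BJ)/def2-SVP in the gas phase.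

Next level by name. The single points yield a 31.7 kcal/mol barrier in electronic energy above the reactant at its lowest located minimum at M06-2X/6-31G(d)//B3LYP-D3(BJ)/def2-SVP in the gas phase. Against the geometry's own level, in electronic energy in the gas phase, the change from B3LYP-D3(BJ)/def2-SVP to M06-2X/6-31G(d)//B3LYP-D3(BJ)/def2-SVP raises the barrier, counted from the reactant at its lowest located minimum, by 3.5 kcal/mol. The accompanying value for the two sides is a reaction energy of -8.2 kcal/mol in electronic energy between the separate, relaxed molecules of the two sides at M06-2X/6-31G(d)//B3LYP-D3(BJ)/def2-SVP in the gas phase.

Third level. Here the step comes with a 32.3 kcal/mol barrier in electronic energy above the reactant at its lowest located minimum at ωB97X-D/def2-TZVP//B3LYP-D3(BJ)/def2-SVP in the gas phase. For reactant against product I have a reaction energy of -7.9 kcal/mol in electronic energy between the separate, relaxed molecules of the two sides at ωB97X-D/def2-TZVP//B3LYP-D3(BJ)/def2-SVP in the gas phase. As for the shift, in electronic energy in the gas phase, the change from B3LYP-D3(BJ)/def2-SVP to ωB97X-D/def2-TZVP//B3LYP-D3(BJ)/def2-SVP raises the barrier, counted from the reactant at its lowest located minimum, by 4.0 kcal/mol.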